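Which bonds have to be made and broken in `C/[N+:4]([O-:1])=[CH:8]/C1CC1.N#CC[N:7]=[CH2:3]>>C[N:4]1[O:1][N:7](CC#N)[CH2:3][C@H:8]1C1CC1`? Read the labels on both sides, and you find two bonds to be made: C8-C3 and O1-N7. As drawn, from left to right, this step is a 1,3-dipolar cycloaddition of a nitrone to an imine. This way round is one of two ways in which these two partners could add; calculation alone does not settle which way such partners take in an experiment. What are you looking at on the left? In the nitrone, N4 has a formal positive charge and carries a methyl group, O1 with a formal negative charge, and a double bond to C8. C8 bears one hydrogen and a cyclopropyl group. In the imine, N7 and C3 share a double bond. C3 is a methylene end, and N7 bears the cyanomethyl group. What happens between the labelled atoms? C8 of the nitrone forms a new bond to C3 of the imine, linking carbon to carbon. O1 forms a new bond to N7, linking oxygen to nitrogen. C8-N4 drops to a single bond, and C3-N7 drops to a single bond. What is new in the product? You have a five-membered ring of N4, O1, N7, C3 and C8, and the two formal charges are gone. C8 is now a stereocentre, as drawn. And the transition state? It has the exo shape. The two barriers are taken from the separated molecules; one level serves throughout, B3LYP-D3(BJ)/def2-SVP, for geometries and harmonic frequencies too; free energies are for ideal gases at 1 atm each, 298.15 K; in this class two molecules meet at the saddle point. A Gibbs free energy of activation adds to the electronic barrier the changes in zero-point energy, thermal enthalpy and, times minus the temperature, entropy. In free energy the barrier of this step reads 27.8 kcal/mol, in electronic energy 12.5 kcal/mol: they differ by the correction, +15.3 kcal/mol. Two molecules become one unit at the saddle point, so free motion turns into vibration: the entropy term alone comes to +14.4 kcal/mol. 65 steps of the class are counted: their median correction is +15.0 kcal/mol, and four of five run from +14.4 kcal/mol to +15.8 kcal/mol; this step's correction lies inside that range. A margin of 0.8 kcal/mol around the electronic barrier plus 15.0 kcal/mol took in at least four in five of these steps: keep it for a further step. The rule's answer for this step is 27.5 kcal/mol, the calculated barrier 27.8 kcal/mol; they part by 0.3 kcal/mol: inside the margin.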